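The structure is `c1(nc[c:4](c(c1)N1CCNCC1)[NH:3][C:2](=[O:7])[c:5]1csc([n:6]1)N1Cc2c(C1=O)cc(cc2)OC)C`. Both geometries and energies are those of OrbMol v2 (a neural network potential). Begin at the methoxy group on the benzene ring of the isoindolinone. The lactam nitrogen of that fused system bonds to a thiazole ring. On the thiazole, the carbon C5 stands beside the ring nitrogen N6 and carries the carbonyl carbon C2, which holds O7. C2 bonds to N3, and N3 holds H3 and the pyridine carbon C4. The pyridine ring bears a methyl group and, on the carbon beside C4, a piperazine ring. The motion is a rotation about the bond from carbon to nitrogen of an N-aryl amide. The axis is C2-N3, with O7 and C5 at its carbon end and H3 and C4 at its nitrogen end.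

The drawing leaves several questions open. Which group on N3 faces O7 at each end of the motion? How do the two groups on N3 stand during the turn? What happens to the axis and to the geometry at N3 on the way up? How far does H3 sit from N6? How much energy does the turn take?

Take the shape first. In the starting form C4 stands on the side of O7, and in the final form H3 does. The dihedral angle O7-C2-N3-H3 reads 66° at the top of the barrier, against about 175° in the starting form and about -5° in the final form. The torsion angle O7-C2-N3-C4 reads -63° at the top of the barrier, against about 5° in the starting form and about 175° in the final form. At the top of the barrier both groups on N3 lean toward O7, one on each face of the carbonyl plane. In the starting form the total of the bond angles around N3 is 359°, at the top of the barrier about 340°, in the final form 360°. Just one of the two paths over the top was calculated. In the starting form C2-N3 is 1.36 Å, at the top of the barrier 1.44 Å, in the final form 1.36 Å. OrbMol v2 was trained to match ωB97M-V with def2-TZVPD. In the starting form the distance H3···N6 is 2.2 Å, at the top of the barrier 3.5 Å, in the final form 3.9 Å. C2-C5 reads 1.48 Å at the top of the barrier, against 1.49 Å in the starting form and 1.49 Å in the final form. The twist about C5-C2 (zero when flat) reads about 5° at the top of the barrier, against about 5° in the starting form and about 20° in the final form.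

Now take the energies. Counting starts at the starting form, in gas-phase electronic energy. The turn takes a climb of 20.6 kcal/mol to the saddle point. A single initial conformer underlies the barrier. The end lies 2.7 kcal/mol above the start. That leaves 17.9 kcal/mol for the reverse step.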